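`FC(F)C/[C:9](=[O+:2]/[O-:5])[CH2:1]C(F)F`

H1-O5 has to form and H1-C1 has to break, in the step `FC(F)C/[C:9](=[O+:2]/[O-:5])[CH2:1]C(F)F>>FC(F)C/[C:9]([O:2][OH:5])=[CH:1]\C(F)F`. The step drawn here, read from left to right, is a 1,4-shift of a hydrogen from the syn alkyl group of a carbonyl oxide to its end oxygen.

The drawing settles a good deal. C9 carries O2, and O2 carries O5; the formal charges sit on these two oxygens, positive on O2 and negative on O5. C9 also carries two chains, each a methylene carbon bearing a difluoromethyl group. The two chains are drawn alike in the reactant, and the labels single out C1 as the carbon that gives up H1. The atoms linking the two ends of the shift run C1, C9, O2, O5, a chain of four. In the drawn product O5 bears the former H1, and both oxygens carry no formal charge. C1-C9 rises to a double bond, and C9-O2 drops to a single bond. The oxygen-oxygen bond is drawn single on both sides, and the second chain on C9 stands unchanged.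

What the drawing leaves open is the energy of this shift and the place of its transition state on the path. What follows is electronic energy at B3LYP-D3(BJ)/def2-SVP in the gas phase wherever nothing else is named, with each barrier counted from the minimum at the reactant end of the path. By bond order is meant the Wiberg bond order in the IAO basis.

At what distances does H1 stand from C1 and from O5 on the way to the transition state? 26% into the stretch of the path in which the bonds change, the electronic energy at B3LYP-D3(BJ)/def2-SVP in the gas phase stands at 12.3 kcal/mol above the minimum at the reactant end of the path; H1-O5 is 1.51 Å long (bond order 0.23), H1-C1 is 1.23 Å long (0.65).

Where does the transition state lie? The transition state lies at 35% of the stretch of the path in which the bonds change.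

What do the two bonds to H1 look like at that point? 35% into the stretch of the path in which the bonds change, the electronic energy at B3LYP-D3(BJ)/def2-SVP in the gas phase stands at 14.4 kcal/mol above the minimum at the reactant end of the path; H1-O5 is 1.36 Å long (bond order 0.37), H1-C1 is 1.34 Å long (0.50).

How is this transition state to be classed? Judged by how far the bond changes have come at the transition state, 43% on average (under 40% early, over 60% late), the transition state is central; the per cent of the stretch says where it lies on the way, which is another measure.

How high is the barrier to moving H1 from C1 to O5? The calculation finds a 14.4 kcal/mol barrier in electronic energy above the minimum at the reactant end of the path at B3LYP-D3(BJ)/def2-SVP in the gas phase. Beside it stands a 13.9 kcal/mol barrier in electronic energy above the minimum at the reactant end of the path at ωB97M-V/def2-TZVP//B3LYP-D3(BJ)/def2-SVP in the gas phase. The path has a single stage.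

Back to H1, between C1 and O5: 100% into the stretch of the path in which the bonds change, the electronic energy at B3LYP-D3(BJ)/def2-SVP in the gas phase stands at 9.3 kcal/mol below the minimum at the reactant end of the path; H1-O5 is 0.99 Å long (bond order 0.81), H1-C1 is 2.05 Å long (0.04). At 100% of that stretch the path is not yet at its end: the energy there lies 7.7 kcal/mol above the minimum at the product end of the path. In the calculation, the step has a reaction energy of -17.0 kcal/mol in electronic energy between the minima at the two ends of the path at B3LYP-D3(BJ)/def2-SVP in the gas phase.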